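At the reactant end of the path, before any bond has started to change, a single neutral molecule stands alone. The step as drawn runs `CS[C:1](=[S:6])[O:8][CH2:5][CH2:9]c1ccncc1>>CS[C:1]([SH:6])=[O:8].c1cc([CH:9]=[CH2:5])ccn1`. The step drawn here, read from left to right, is a Chugaev elimination.

The reactant `CS[C:1](=[S:6])[O:8][CH2:5][CH2:9]c1ccncc1` is built around the carbon C1, which carries three heteroatoms: S6 by a double bond, O8 by a single bond, and the sulfur of a methylsulfanyl group by a single bond. That methylsulfanyl group stays on C1 on both sides of the arrow. O8 links C1 to the methylene carbon C5. C5 is bonded to a second methylene carbon, C9, and these two carbons form a chain between O8 and a pyridine ring. C5 is the carbon next to O8, and it bears two hydrogens. C9 is the carbon next to the pyridine ring, and it bears the hydrogen H9, one other hydrogen and the ring itself. The ring is joined to C9 through the ring carbon opposite the ring nitrogen. This pyridine ring has six atoms, one of them nitrogen, and carries no other group. S6 is bonded to C1 alone.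

One bond forms: H9-S6, as the hydrogen H9 passes from C9 to the sulfur S6. Two bonds break: H9-C9 and C5-O8. Three other bonds change their order as drawn: C9-C5 rises to a double bond, O8-C1 rises to a double bond, and C1-S6 drops to a single bond. The reacting atoms are H9, S6, C1, O8, C5 and C9, and at the saddle point they form a ring of six atoms.

The molecule then separates into two products. In `CS[C:1](=[O:8])[SH:6]`, C1 still bears the methylsulfanyl group, O8 is now a carbonyl oxygen, and S6 is a thiol sulfur bearing the former H9. In `[CH2:5]=[CH:9]c1ccncc1`, C5 is a methylene end, doubly bonded to C9, and C9 bears the pyridine ring, which is drawn unchanged.

Energies are electronic, at B3LYP-D3(BJ)/def2-SVP in the gas phase, counted from the minimum at the reactant end of the path; how far a bond has come means the share made of its change in Wiberg bond order between the path's two ends. 37.5 kcal/mol is the barrier, +3.7 kcal/mol the reaction energy. The saddle point has H9-S6 at 1.75 Å (bond order 0.37), H9-C9 at 1.28 Å (bond order 0.52) and C5-O8 at 1.98 Å (bond order 0.37). There the three forming and breaking bonds have come 47% of their way on the mean; in its class, 61 steps computed alike, the median is 45% and eight of ten lie between 40% and 51%: this step lies inside that span. Of these steps the half with a reaction energy of +3.3 kcal/mol or under has its saddle points at a median of 42%, the other half at 48%: in this class the bonds have come less far at the saddle points of the steps with the lower reaction energies; this step is of the half with the higher reaction energies. Its class beside two others computed alike, in the order of their median reaction energies; each gives that median and the median of how far the bonds have come at the saddle points: an intramolecular Diels-Alder reaction, 333 steps: -36.3 kcal/mol, 35%; a 6 pi electrocyclic ring closure, 174 steps: -22.7 kcal/mol, 40%; this step's class, 61 steps: +3.3 kcal/mol, 45%. Within 6 points of the median of this step's class: there lie eight of ten or more of its steps, and so much a next step of the class has to allow for; less far the lower that next step's reaction energy.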